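I start from the drawing: `C[CH:3]=[CH2:8].N#Cc1cccc([C:4](=[O:2])[O:10][OH:6])c1>>C[C@H:3]1[CH2:8][O:6]1.N#Cc1cccc([C:4]([OH:2])=[O:10])c1`. C3 carries a methyl group and one hydrogen. C8 is a bare methylene end, double-bonded to C3. On the other side, O6 is the outer oxygen of the peroxy group. It holds H6 and is bonded to O10. O10 sits on C4, and C4 also holds the carbonyl oxygen O2 and a benzene ring with a cyano group.

Now I read off the changes. C8-O6 forms. C3-O6 forms. H6-O2 forms. O6-H6 breaks, and O6-O10 breaks. C8-C3 drops to a single bond, O10-C4 rises to a double bond, and C4-O2 drops to a single bond.

The step drawn here, read from left to right, is an epoxidation of an alkene by a peracid (the Prilezhaev reaction).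

So there is one saddle point to climb. How high is it? Which kind of energy do I quote? From which zero do I count? I settle the convention now: unless the sentence names something else, read every energy as electronic energy at ωB97M-V/def2-TZVP on geometries from B3LYP-D3(BJ)/def2-SVP in the gas phase and every barrier as measured from the separated molecules. On that footing the saddle point stands at a barrier of 20.9 kcal/mol at ωB97M-V/def2-TZVP//B3LYP-D3(BJ)/def2-SVP in the gas phase, in electronic energy, above the separated molecules.

I go through the kinds of energy in turn. Zero-point energy comes first, and I write down a barrier of 21.0 kcal/mol at ωB97M-V/def2-TZVP//B3LYP-D3(BJ)/def2-SVP in the gas phase, in electronic energy with zero-point energy, above the separated molecules. Enthalpy is next, with a barrier of 20.8 kcal/mol at ωB97M-V/def2-TZVP//B3LYP-D3(BJ)/def2-SVP in the gas phase, in enthalpy, above the separated molecules. Free energy is the next stop, and here I note a barrier of 31.9 kcal/mol at ωB97M-V/def2-TZVP//B3LYP-D3(BJ)/def2-SVP in the gas phase, in free energy (harmonic, 1 atm), above the separated molecules. I keep the standard state and change the treatment of the low modes, which gives a barrier of 33.2 kcal/mol at ωB97M-V/def2-TZVP//B3LYP-D3(BJ)/def2-SVP in the gas phase, in free energy (low modes after Grimme, 1 atm), above the separated molecules.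

One term remains. The standard state of a free energy for dissolved species is the reference concentration at which every species is taken to be present. With the molar reference, the calculation gives a barrier of 30.0 kcal/mol at ωB97M-V/def2-TZVP//B3LYP-D3(BJ)/def2-SVP in the gas phase, in free energy (harmonic, 1 M), above the separated molecules. The low-mode treatment at that reference comes to a barrier of 31.3 kcal/mol at ωB97M-V/def2-TZVP//B3LYP-D3(BJ)/def2-SVP in the gas phase, in free energy (low modes after Grimme, 1 M), above the separated molecules.

Now the zero. The two molecules can be counted apart, or as the complex they form. From the complex I get a barrier of 25.2 kcal/mol at ωB97M-V/def2-TZVP//B3LYP-D3(BJ)/def2-SVP in the gas phase, in electronic energy, above the complex of the two partners. I keep that zero and turn to free energy, where I write a barrier of 26.2 kcal/mol at ωB97M-V/def2-TZVP//B3LYP-D3(BJ)/def2-SVP in the gas phase, in free energy (harmonic, 1 M), above the complex of the two partners. I also compare the two zeros directly: counted from the complex of the two partners the barrier in electronic energy at B3LYP-D3(BJ)/def2-SVP in the gas phase is 6.4 kcal/mol higher than counted from the separated molecules. The depth of the complex is no sharp number here: in a double-zeta basis close partners borrow each other's basis functions, and that lowers both the complex and the transition state by a few kcal/mol against the separated molecules.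

Last, I look at where the step leads. The path ends with a -56.9 kcal/mol reaction energy at ωB97M-V/def2-TZVP//B3LYP-D3(BJ)/def2-SVP in the gas phase, in electronic energy, between the minima at the two ends of the path. I also note a -57.3 kcal/mol reaction energy at B3LYP-D3(BJ)/def2-SVP in the gas phase, in electronic energy, between the minima at the two ends of the path.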